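`C[C:6]1=[C:2](c2ccc(Br)cc2)[CH2:7][S:9](=O)(=O)[CH2:1]1>>C[C:6]([C:2](c1ccc(Br)cc1)=[CH2:7])=[CH2:1].O=[S:9]=O`

`C[C:6]1=[C:2](F)[CH2:7][S:9](=O)(=O)[CH2:1]1>>C[C:6]([C:2](F)=[CH2:7])=[CH2:1].O=[S:9]=O`

As drawn, from left to right, either reaction is a cheletropic loss of sulfur dioxide from a 3-sulfolene to a diene.

Both members share one ring and one set of reacting atoms. Each starts from a five-membered ring of four carbons and one sulfur, which runs C6, C2, C7, S9, C1 and back to C6. S9 carries two doubly bonded oxygens and stands between the two methylene carbons, C7 and C1. C6 and C2 share the ring double bond, and C6 also carries a methyl group.

The bond changes are the same in both members. C7-S9 and C1-S9 break in the same step, and S9 leaves with its two oxygens. As drawn, no bond forms between atoms that were previously unconnected. Within the carbon chain, C7-C2 rises to a double bond, C6-C1 rises to a double bond, and C2-C6 drops to a single bond.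

The one group that changes stands on C2. In the 4-bromophenyl member, C2 carries a benzene ring with bromine opposite the point of attachment. In the fluoro member, C2 carries a fluorine atom. C2 keeps all its neighbours, but its bonds to C7 and C6 both change order. It stands directly next to C7 and two bonds from S9.

The products of each reaction are sulfur dioxide and an open-chain diene with methylene ends at C7 and C1, the methyl group on C6 and the varied group on C2.

One set of geometries, from the gas phase, serves both media; gaps of 1.0 kcal/mol or less are left uncalled; a barrier means, for both members, the height above the reactant at its lowest located minimum; the kind of energy and the level stay the same throughout: electronic energy, at B3LYP-D3(BJ)/def2-SVP.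

In the gas phase one finds a barrier of 20.4 kcal/mol for the 4-bromophenyl member and of 20.0 kcal/mol for the fluoro member, a gap of 0.4 kcal/mol: too close to call.

For the 4-bromophenyl member the barrier in a conductor-like polarizable continuum model of toluene is 21.7 kcal/mol, for the fluoro member it is 20.6 kcal/mol: the two lie 1.1 kcal/mol apart, and the fluoro member has the lower barrier.

Set against the gas phase, the conductor-like model of toluene moves the 4-bromophenyl member's barrier by +1.3 kcal/mol and the fluoro member's by +0.6 kcal/mol; the gap, the fluoro member's barrier less the 4-bromophenyl member's, goes from -0.4 kcal/mol to -1.1 kcal/mol: a move of 0.7 kcal/mol.

Among 397 counted pairs that 293 reactions of the class form, barriers move by 0.6 kcal/mol in the median, gaps by 0.4 kcal/mol, each taken without its sign; in eight of ten pairs the gap moves by 0.8 kcal/mol at most; among the 225 pairs with a called gap in the gas phase the order is the same in the conductor-like model of toluene for 197, the other way round for none and too close to call for 28; this pair is one of those counted.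

With a further pair of the class in view, the gap in the conductor-like model of toluene is usually found within 0.8 kcal/mol of the gap in the gas phase; against a gap's 0.4 kcal/mol, a barrier's own median move is 0.6 kcal/mol: more, but not twice as much; how true the continuum model is lies outside these numbers.

With 0.7 kcal/mol, the move of this pair's gap lies within the 0.8 kcal/mol that eight of ten keep; and an order that cannot be called in the gas phase is called in the conductor-like model of toluene: the lower barrier is the fluoro member's.

How often such an estimate holds was counted on some computed cases of the class; for further cases it may hold less often.

Outside that comparison, on the same geometries, the more reliable ωB97M-V/def2-TZVP gives gas-phase barriers of 35.0 kcal/mol for the 4-bromophenyl member and 33.9 kcal/mol for the fluoro member.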